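`C[C:6]#[N+:9][O-:4].CC[C:5](C(=O)OC)=[CH2:8]`

Look at the ring of five atoms in which everything happens: O4, N9 and C6 from one partner, C8 and C5 from the other. You find the three-atom piece in `C[C:6]#[N+:9][O-:4]`, where C6 carries a methyl group and is drawn with a triple bond to N9, and N9 holds the formally negative O4. The two-atom piece sits in `CC[C:5](C(=O)OC)=[CH2:8]`. There C8 is a methylene end, and C5 bears both an ethyl group and the methyl ester group. The product is `CC[C@@:5]1(C(=O)OC)[O:4][N:9]=[C:6](C)[CH2:8]1`, a five-membered ring as drawn.

What must happen to get there? Two bonds form. C6-C8 is a new bond between carbons, and O4-C5 is a new bond from oxygen to the carbon that holds the two substituents. Inside the partners, C6-N9 goes from the drawn triple bond to a double bond, and C8-C5 drops to a single bond. C5 ends with four different neighbours, so it becomes a stereocentre in the product.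

That leaves you with questions that the drawings cannot settle. How high is the barrier? Where on the path does the energy reach its top? And do the two new bonds close side by side, or does one of them run in front of the other?

You need two conventions for the walk. For the energies, the level is B3LYP-D3(BJ)/def2-SVP in the gas phase and the energies are given in electronic energy, unless something else is named; a barrier is counted from the complex of the two partners. For the bonds, the bond orders are of Wiberg's kind, in the IAO basis and the charges are IAO charges.

Now walk along the path from the reactant end, and keep your eyes on the two gaps across which the partners face each other, from C6 to C8 and from O4 to C5. How wide are they on the way up? In the calculation, 25% into the stretch of the path in which the bonds change, the electronic energy at B3LYP-D3(BJ)/def2-SVP in the gas phase stands at 14.0 kcal/mol above the complex of the two partners; C6-C8 is 2.22 Å long (bond order 0.25), O4-C5 is 2.46 Å long (0.14).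

How high is the top itself? The computed path passes over a barrier of 14.2 kcal/mol in electronic energy above the complex of the two partners at B3LYP-D3(BJ)/def2-SVP in the gas phase. A single-point energy on the same geometry yields a barrier of 16.9 kcal/mol in electronic energy above the complex of the two partners at ωB97M-V/def2-TZVP//B3LYP-D3(BJ)/def2-SVP in the gas phase.

And where does this top lie on the path? Here the transition state comes at 29% of the stretch of the path in which the bonds change.

Go on past the top, toward the product end. Watch the same two contacts again, and ask of each one whether it already has the length of an ordinary single bond. Ask also where the energy now stands relative to the starting complex. On the product side, 75% into the stretch of the path in which the bonds change, the electronic energy at B3LYP-D3(BJ)/def2-SVP in the gas phase stands at 11.0 kcal/mol below the complex of the two partners; C6-C8 is 1.57 Å long (bond order 0.92), O4-C5 is 1.98 Å long (0.59).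

Compare the two entries for each bond yourself, the length and the bond order, at both of the places where you stopped.

One question is still open: what is the sequence of the two new bonds? Followed over the whole stretch, along the path O4-C5 lags behind C6-C8.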